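What does the step `CS[C:5]([O:1][CH2:2][C:3](Br)=[CH2:7])=[S:8]>>CS[C:5](=[O:1])[S:8][CH2:7][C:3](Br)=[CH2:2]` do to its bonds, and what barrier does the calculation give for it? In the reactant, C5 bears a methylsulfanyl group, a double bond to S8 and a single bond to O1; O1 carries the methylene carbon C2, and its neighbour C3 bears bromine and a double bond to the methylene end C7. As drawn, from left to right, this step is a concerted [3,3] rearrangement of an O-allylic thiono compound to the S-allylic thiolo compound. S8-C7 forms and O1-C2 breaks. C5-O1 rises to a double bond and S8-C5 drops to a single bond; C2-C3 rises to a double bond and C3-C7 drops to a single bond. In the product, C5 is a carbonyl carbon with two sulfur atoms on it, S8 bears C7, and C2 is the new methylene end beside the bromine-bearing C3. At the saddle point the reacting atoms form a ring of six atoms, in a boat shape. Geometries from B3LYP-D3(BJ)/def2-SVP; on them electronic energies in the gas phase, barriers from the reactant at its lowest located minimum. Between B3LYP/def2-SVP and B3LYP-D3(BJ)/def2-SVP this step's barrier moves by -2.0 kcal/mol: from 28.7 kcal/mol to 26.7 kcal/mol. Of its class 201 steps are computed alike: for them that move has a median of -2.2 kcal/mol, and eight of ten lie between -3.5 kcal/mol and -1.0 kcal/mol: this step lies inside that span. The barrier at B3LYP-D3(BJ)/def2-SVP of a next step computed alike is estimated by its barrier at B3LYP/def2-SVP with the class's median added, give or take 1.3 kcal/mol: of the steps counted, eight of ten or more bear that out. Taken as it is, this step's barrier at B3LYP/def2-SVP misses the one at B3LYP-D3(BJ)/def2-SVP by 2.0 kcal/mol; adding the median gives 26.5 kcal/mol and leaves 0.2 kcal/mol: within the allowance. This step is one of the 201 steps counted.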